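The nitro member: `C[C@@H]1[C@@H]([N+](=O)[O-])[C@@H:6]2[N:1]=[N:4][C@@:8]1(C)[N:7]=[N:2]2>>C[C@@H]1[C@@H]([N+](=O)[O-])[CH:6]=[N:1][N:4]=[C:8]1C.[N:2]#[N:7]`

The hydroxymethyl member: `C[C@@H]1[C@@H](CO)[C@@H:6]2[N:1]=[N:4][C@@:8]1(C)[N:7]=[N:2]2>>C[C@@H]1[C@@H](CO)[CH:6]=[N:1][N:4]=[C:8]1C.[N:2]#[N:7]`

Read from left to right, both reactions drawn here are of one class: each is a retro-Diels-Alder loss of dinitrogen from the bridged adduct of an azine and an alkene or allene.

Both reactions start from the same kind of cage: two bridgehead carbons, C6 and C8, joined by three bridges of two atoms each. One bridge is the double-bonded pair N1 and N4, another is the double-bonded pair N7 and N2, and the third is a pair of saturated carbons. C6 carries a hydrogen and C8 a methyl group. The saturated carbon bonded to C8 carries a methyl group as well.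

In the nitro member and the hydroxymethyl member alike, C8-N7 and N2-C6 break, and no bond forms between atoms that were apart. C8-N4 rises to a double bond, C6-N1 rises to a double bond, and N1-N4 drops to a single bond. N7 and N2 leave as dinitrogen, joined by a triple bond. The other product is a six-membered ring of C6, N1, N4, C8 and the two saturated carbons.

The one change sits on the saturated carbon bonded to C6: a nitro group in the nitro member, a hydroxymethyl group in the hydroxymethyl member. That carbon neither gains nor loses a ring bond, but it stands next to C6, a reacting atom.

A gap is called only where it is larger than 1.0 kcal/mol; the energies in both media rest on the geometries optimised in the gas phase; electronic energy and the level B3LYP-D3(BJ)/def2-SVP apply to every barrier here; either member's barrier starts from the reactant at its lowest located minimum.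

In the gas phase one finds a barrier of 8.6 kcal/mol for the nitro member and of 11.6 kcal/mol for the hydroxymethyl member; the gap is 3.0 kcal/mol, and the lower barrier is the nitro member's.

In a conductor-like polarizable continuum model of acetonitrile the barrier is 8.7 kcal/mol for the nitro member and 10.9 kcal/mol for the hydroxymethyl member; the nitro member's is the lower by 2.2 kcal/mol.

The change from the gas phase to the conductor-like model of acetonitrile moves the nitro member's barrier by +0.1 kcal/mol and the hydroxymethyl member's by -0.7 kcal/mol: the gap (the hydroxymethyl member's barrier less the nitro member's) goes from +3.0 kcal/mol to +2.2 kcal/mol and so moves by 0.8 kcal/mol.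

With 416 pairs of 385 reactions of this class counted, the sizes of the moves have these medians: 1.7 kcal/mol for a barrier, 0.1 kcal/mol for a gap; for eight of ten gaps the move is 0.3 kcal/mol or less; the order that is called in the gas phase, in 71 pairs, stands in the conductor-like model of acetonitrile in 44, is turned round in none and is too close to call in 27; the class's count takes in this pair too.

For a further pair of this class, the gap in the gas phase carries over to the conductor-like model of acetonitrile as it is, within 0.3 kcal/mol in eight cases of ten; the barriers themselves move at least twice as far: 1.7 kcal/mol in the median against 0.1 kcal/mol; the 0.3 kcal/mol comes from the spread of the gaps' moves and says nothing of the error of the continuum model.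

The gap of this pair moves by 0.8 kcal/mol, which lies beyond the 0.3 kcal/mol that covers eight cases of ten; the nitro member has the lower barrier in the gas phase and in the conductor-like model of acetonitrile alike: the order holds.

How often such an estimate holds was counted on some computed cases of the class; for further cases it may hold less often.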